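`CC(C)/[N:1]=[C:7](\C)[CH-:6][N+:8]#[C:9]C`

An isopropyl group sits on N1, a methyl group on C7 and another methyl group on C9 in the reaction as drawn, `CC(C)/[N:1]=[C:7](\C)[CH-:6][N+:8]#[C:9]C>>CC(C)[n:1]1[c:9](C)[n:8][cH:6][c:7]1C`. As drawn, from left to right, this step is a ring closure of a C-imidoyl nitrile ylide to an imidazole. In the reactant, N1 is joined by a double bond to C7, and this carbon also holds its methyl group and a single bond to C6. C6 carries one hydrogen and the formal negative charge. Its other neighbour is N8, which carries the formal positive charge and has no group of its own. N8 is tied to C9 by a triple bond, and the methyl group is the one substituent on C9. Read along the chain, the atoms run N1, C7, C6, N8, C9, so the open chain has five atoms, with the isopropyl-bearing nitrogen at one end and the methyl-bearing carbon of the triple bond at the other. The step joins these two ends: C9-N1 forms. Nothing leaves the molecule, and no bond breaks as drawn. C7-N1 drops to a single bond, and C6-C7 rises to a double bond. C9-N8, triple in the reactant, is written as a double bond in the product. What is new in the product is a neutral five-membered ring with two nitrogens, and both formal charges are gone. N1 now bears the isopropyl group and two ring bonds, to C7 and C9, and C9 now stands between the two ring nitrogens with its methyl group. Both barriers are electronic energies in the gas phase, counted from the reactant at its lowest located minimum, on geometries from B3LYP-D3(BJ)/def2-SVP. This step's barrier is 2.7 kcal/mol at B3LYP/def2-SVP and 1.4 kcal/mol at B3LYP-D3(BJ)/def2-SVP: it moves by -1.3 kcal/mol. The 40 steps of its class computed alike show -0.9 kcal/mol in the median for that change, eight of ten between -1.3 kcal/mol and 0.0 kcal/mol: this step lies at the lower edge of that span. For a next step of this class computed alike: add the class's median to the barrier at B3LYP/def2-SVP and allow for 0.9 kcal/mol: in eight of ten or more of these steps the sum lay that near the barrier at B3LYP-D3(BJ)/def2-SVP. For this step the sum is 1.8 kcal/mol and the barrier at B3LYP-D3(BJ)/def2-SVP 1.4 kcal/mol: 0.4 kcal/mol apart, within the allowance; with nothing added the two barriers lie 1.3 kcal/mol apart; this step is itself among the 40 steps counted.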